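`C/[C:6](=[N:5]\c1ccc(F)cc1)[O:2][c:7]1ccccc1`

C6 carries a methyl group and stands between two heteroatoms: a double bond joins it to N5, a single bond to O2. N5 bears a para-fluorophenyl ring, and O2 bears an unsubstituted phenyl ring through its ring carbon C7. The step as drawn is `C/[C:6](=[N:5]\c1ccc(F)cc1)[O:2][c:7]1ccccc1>>C[C:6]([N:5](c1ccc(F)cc1)[c:7]1ccccc1)=[O:2]`. The step drawn here, read from left to right, is a Chapman rearrangement.

The starting material is an aryl imidate. Neither N5 nor O2 carries a hydrogen, and no formal charge is drawn on either side of the arrow. One neutral molecule stands on the left and one on the right, with the same atoms, and no partner or reagent is drawn. The fluorine sits on the ring carbon opposite the one bonded to N5, and it stays there through the step.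

Four bonds change. C7-N5 forms. C7-O2 breaks, so the phenyl ring passes from O2 to N5. O2-C6 rises to a double bond. C6-N5 drops to a single bond. C7 is the one carbon of the phenyl ring that changes partner; the other five ring carbons keep their bonds. The methyl group remains on C6, and the fluorophenyl ring remains on N5.

The product, `C[C:6]([N:5](c1ccc(F)cc1)[c:7]1ccccc1)=[O:2]`, is a tertiary amide. New in it are the carbonyl group at C6 and a nitrogen, N5, that now holds two aryl rings and the acetyl carbon C6.

Gas phase, electronic energies, barriers from the reactant at its lowest located minimum; the geometries come from B3LYP-D3(BJ)/def2-SVP. This step's barrier is 41.8 kcal/mol at B3LYP-D3(BJ)/def2-SVP and 41.4 kcal/mol at B3LYP-D3(BJ)/def2-TZVP: it moves by -0.4 kcal/mol. That move has a median of -0.5 kcal/mol in its class (102 steps computed alike) and runs from -1.8 kcal/mol to +0.1 kcal/mol in eight of ten: this step lies inside that span. A small median move, -0.5 kcal/mol: on a next step of this class computed alike allow for 1.3 kcal/mol around the barrier at B3LYP-D3(BJ)/def2-SVP with the median added: so near the sum came to the barrier at B3LYP-D3(BJ)/def2-TZVP in eight of ten or more of these steps. This step's own sum, 41.3 kcal/mol, misses its barrier at B3LYP-D3(BJ)/def2-TZVP by 0.1 kcal/mol: within the allowance.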